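`CC(C)[C@@H:7]([CH:3]=[CH2:6])[N+:1](C)(C)[O-:8]>>CC(C)/[CH:7]=[CH:3]\[CH2:6][O:8][N:1](C)C`

`C[N+:1](C)([C@@H:7](c1ccoc1)[CH:3]=[CH2:6])[O-:8]>>C[N:1](C)[O:8][CH2:6]/[CH:3]=[CH:7]\c1ccoc1`

As drawn, from left to right, either reaction is a [2,3]-Meisenheimer rearrangement of an allylic amine oxide.

In the isopropyl member and the 3-furyl member alike, the reactant is built around the same frame. The nitrogen N1 carries two methyl groups, the oxide oxygen O8 and the carbon C7, and as drawn it bears a formal positive charge, with the formal negative charge on O8. C7 carries a hydrogen, the alkene carbon C3 and one further group, and it is a stereocentre as drawn. C3 is double-bonded to C6, a terminal methylene carbon. In the same step of either reaction, C6-O8 forms and C7-N1 breaks, while C3-C7 rises to a double bond and C6-C3 drops to a single bond. The one group that is changed sits directly on C7, an atom that loses its bond to N1. In the isopropyl member, this group is joined to C7 through a carbon bearing two methyl groups. In the 3-furyl member, it is a five-membered ring containing one oxygen, joined to C7 through a ring carbon. Each product is neutral: O8 links N1, still bearing its two methyl groups, to C6, and the new double bond between C3 and C7 is drawn cis.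

At 1.0 kcal/mol or less a gap counts as too close to call; each structure is optimised at B3LYP-D3(BJ)/def2-SVP, and the harmonic frequencies are computed on it at the same level; the two barriers have the same kind of zero: the reactant at its lowest located minimum; the level B3LYP-D3(BJ)/def2-SVP and the gas phase apply to every barrier here; for the free energies every molecule counts as an ideal gas at 1 atm and 298.15 K.

In electronic energy, the isopropyl member has a barrier of 15.0 kcal/mol and the 3-furyl member one of 10.5 kcal/mol: the two lie 4.5 kcal/mol apart, and the 3-furyl member has the lower barrier.

For the isopropyl member the barrier in free energy is 13.7 kcal/mol, for the 3-furyl member it is 9.7 kcal/mol; the 3-furyl member's is the lower by 4.0 kcal/mol.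

Going from electronic energy to free energy, the barrier of the isopropyl member moves by -1.3 kcal/mol, that of the 3-furyl member by -0.8 kcal/mol; with its sign, as the 3-furyl member's barrier less the isopropyl member's, the gap reads -4.5 kcal/mol and then -4.0 kcal/mol: a move of 0.5 kcal/mol.

For the 196 pairs counted in this class, which 103 reactions make up, by size, the median move is 1.2 kcal/mol for a barrier and 0.6 kcal/mol for a gap, and eight gaps of ten move by 1.0 kcal/mol or less; of the 110 pairs with a called gap in electronic energy the order is the same in free energy for 94, the other way round for none and too close to call for 16; the class's count takes in this pair too.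

Where a further pair of the class comes in, the gap in free energy is usually found within 1.0 kcal/mol of the gap in electronic energy; the barriers themselves move at least twice as far: 1.2 kcal/mol in the median against 0.6 kcal/mol; how true the harmonic treatment is lies outside these numbers.

Here the gap moves by 0.5 kcal/mol, which is within the allowance of 1.0 kcal/mol; the 3-furyl member has the lower barrier in electronic energy and in free energy alike: the order holds.

How often such an estimate holds was counted on some computed cases of the class; for further cases it may hold less often.

B3LYP-D3(BJ)/def2-SVP puts the electronic barriers too low: on the same geometries ωB97M-V/def2-TZVP gives 25.3 kcal/mol for the isopropyl member and 23.4 kcal/mol for the 3-furyl member.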